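`CC[C@@H:7](C(C)(C)C)[C:1](=O)[CH:6]=[N+:3]=[N-:5]`

The bonds at issue are C7-C6, C7-C1 and C6-N3, and all three stand in the reaction as drawn: `CC[C@@H:7](C(C)(C)C)[C:1](=O)[CH:6]=[N+:3]=[N-:5]>>CC[C@@H:7](C(C)(C)C)[CH:6]=[C:1]=O.[N:3]#[N:5]`. The step drawn here, read from left to right, is a Wolff rearrangement. On the left stands one molecule, a diazo ketone. Its carbonyl carbon C1 carries the oxygen and is joined to C7 on one side and to C6 on the other. C6 bears one hydrogen and is double-bonded to N3. N3 carries the formal positive charge and is double-bonded to the terminal N5, which carries the formal negative charge. C7 bears one hydrogen, an ethyl group and a tert-butyl group. On the right stand two molecules, a ketene and dinitrogen. C7-C6 is the new bond and C7-C1 breaks: C7, with its three substituents, passes from C1 to C6. C6-N3 breaks as well, and N3 and N5 leave as dinitrogen, a neutral molecule with N3-N5 drawn as a triple bond. C1-C6 rises to a double bond. In the ketene, C1 is double-bonded to both of its neighbours, C6 and the oxygen. Electronic energies in the gas phase are used throughout; one set of geometries, optimised at B3LYP-D3(BJ)/def2-SVP, serves both levels; a reaction energy is the difference between the separate, relaxed molecules of the two sides. This step's reaction energy is -21.0 kcal/mol at B3LYP-D3(BJ)/def2-SVP and -27.2 kcal/mol at B3LYP-D3(BJ)/def2-TZVP: the reaction energy shifts by -6.2 kcal/mol. For this class (110 counted steps), the shift has a median of -5.9 kcal/mol, eight of ten from -6.4 kcal/mol to -5.3 kcal/mol; this step, one of those counted, lies inside that span. Given a further step of the class, take 5.9 kcal/mol off its reaction energy at B3LYP-D3(BJ)/def2-SVP to estimate the one at B3LYP-D3(BJ)/def2-TZVP, usually to within 0.6 kcal/mol, that span's farthest reach from its median; what the margin covers is the shift's spread among the counted steps, not the error of either level. Applied to this step, the rule turns -21.0 kcal/mol into -26.9 kcal/mol (less 5.9 kcal/mol); the calculation at B3LYP-D3(BJ)/def2-TZVP has -27.2 kcal/mol; the difference, 0.3 kcal/mol, is inside the margin.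

How often such an estimate holds was counted on some computed cases of the class; for further cases it may hold less often.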